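`C[C@@H](C(=O)C(F)(F)F)[c:2]1[n:6][s:4][c:9](=O)[o:7]1>>C[C@@H](C(=O)C(F)(F)F)[C:2]#[N+:6][S-:4].O=[C:9]=[O:7]`

`C[C@H](C1CC1)[c:2]1[n:6][s:4][c:9](=O)[o:7]1>>C[C@H](C1CC1)[C:2]#[N+:6][S-:4].O=[C:9]=[O:7]`

One class holds both reactions shown: taken from left to right as drawn, either one is a loss of carbon dioxide from a 1,3,4-oxathiazol-2-one to a nitrile sulfide.

The trifluoroacetyl member and the cyclopropyl member both have on the left-hand side one molecule with the same five-membered ring, closed through C2, N6, S4, C9 and O7, in which C9 carries an exocyclic carbonyl oxygen and C2 carries the side chain. On the right-hand side of each reaction stand two molecules: carbon dioxide, made up of C9, O7 and the carbonyl oxygen, and an open chain in which C2 is bound to N6 and N6 to S4, with a formal positive charge on N6 and a formal negative charge on S4. Two ring bonds are gone on that side: C2-O7 breaks and S4-C9 breaks. No new pair of atoms is joined. C2-N6 is drawn as a triple bond on the right-hand side, and C9-O7 as a double bond. The one group that differs is a trifluoroacetyl group in the trifluoroacetyl member, bound through its carbonyl carbon, and a cyclopropyl ring in the cyclopropyl member, bound through a ring carbon. On both sides of each reaction this group stands on the side-chain carbon that bears the methyl group and is bonded to C2. It sits one carbon away from C2, on no atom whose bonds change.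

Right-hand side less left-hand side, taken between the separate, relaxed molecules of the two sides: that is either member's reaction energy; which member has the lower, that is the more negative, reaction energy is said only for differences above 1.0 kcal/mol; in the solvent model no structure is relaxed again: reactants and products stand as optimised in the gas phase; neither the kind of energy nor the level changes: each number is an electronic reaction energy at B3LYP-D3(BJ)/def2-SVP.

In the gas phase the reaction energy of the trifluoroacetyl member is 17.8 kcal/mol and that of the cyclopropyl member 16.1 kcal/mol; the two differ by 1.7 kcal/mol, with the cyclopropyl member the lower.

The trifluoroacetyl member's reaction energy in a conductor-like polarizable continuum model of acetonitrile amounts to 14.9 kcal/mol, the cyclopropyl member's to 13.2 kcal/mol, so that the cyclopropyl member lies 1.7 kcal/mol lower.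

The difference, the cyclopropyl member's reaction energy less the trifluoroacetyl member's, is what a formal exchange would cost or give: the cyclopropyl member's reaction forwards together with the trifluoroacetyl member's backwards.

Between the gas phase and the conductor-like model of acetonitrile the shifts in reaction energy are -2.9 kcal/mol for the trifluoroacetyl member, -2.9 kcal/mol for the cyclopropyl member: the difference stays at -1.7 kcal/mol, the same to the tenth.

From 157 reactions of this class 189 pairs were formed and counted: this change of medium shifts a reaction energy by 2.4 kcal/mol and the difference within a pair by 0.3 kcal/mol, median sizes; in eight pairs out of ten the difference changes by at most 0.8 kcal/mol; a lower member is named in the gas phase in 50 pairs; in the conductor-like model of acetonitrile that member stays lower in 33, gives way in none, and the call is too close in 17; that count includes this pair.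

Given a further pair from this class, estimate the difference in the conductor-like model of acetonitrile by the one in the gas phase; eight times out of ten the two lie within 0.8 kcal/mol; in 33 of the 50 ranked pairs the lower member stays the same; single reaction energies are shifted at least twice as much, 2.4 kcal/mol against 0.3 kcal/mol in the median; the accuracy of the continuum model is not what these counts test.

The rule holds exactly here: the difference is the same to the tenth at both settings; and the cyclopropyl member keeps the lower reaction energy from the gas phase to the conductor-like model of acetonitrile.

How often such an estimate holds was counted on some computed cases of the class; for further cases it may hold less often.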